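Question: in the step `N#C[C:7]1=[C:1](C#N)[C@@:4]2(c3ccco3)[CH:8]=[CH:6][C@@H:5]1[CH2:9][CH2:3]2>>N#C[c:7]1[c:1](C#N)[c:4](-c2ccco2)[cH:8][cH:6][cH:5]1.[CH2:9]=[CH2:3]`, which bonds change between which atoms, and what margin belongs on the barrier of a further step of its class?

The step drawn here, read from left to right, is a retro-Diels-Alder loss of an alkene from a bicyclooctadiene to an arene.

C4 carries a furan ring, bound through the furan carbon next to the ring oxygen, and C5 carries a hydrogen. C1, next to C4, and C7, next to C5, each bear a cyano group, and a double bond joins them. Three bridges link C4 and C5 in the reactant `N#C[C:7]1=[C:1](C#N)[C@@:4]2(c3ccco3)[CH:8]=[CH:6][C@@H:5]1[CH2:9][CH2:3]2`: C1 and C7; C8 and C6, two carbons joined by a double bond, each with a hydrogen; and C3 and C9, two methylene groups joined by a single bond, with C3 on C4 and C9 on C5. The two bonds that break are C4-C3 and C5-C9, one at each end of the methylene bridge. C9-C3 rises to a double bond, and these two carbons leave as ethene, `C=C`. The six carbons C4, C1, C7, C5, C6 and C8 make up a six-membered ring in the reactant and the benzene ring of the other product, `N#C[c:7]1[cH:5][cH:6][cH:8][c:4](-c2ccco2)[c:1]1C#N`. C4-C1, C4-C8, C7-C5 and C5-C6, drawn as single bonds in the reactant, and C1-C7 and C6-C8, drawn as double bonds there, end as bonds of that benzene ring.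

Every barrier is taken from the reactant at its lowest located minimum; barriers are told in electronic energy, at B3LYP-D3(BJ)/def2-SVP; nothing was optimised in a solvent model: the gas-phase geometries are kept, and the energy in such a model is computed on them as they are. In the gas phase this step's barrier is 25.9 kcal/mol; in a conductor-like polarizable continuum model of acetonitrile it is 26.4 kcal/mol: a change of +0.5 kcal/mol. In the class as counted, 158 steps, this change of medium moves the barrier by -0.7 kcal/mol in the median; -1.2 kcal/mol to -0.1 kcal/mol covers eight of ten steps; this step belongs to those counted and lies above that span. With a further step of the class in view, the estimate of the barrier in the conductor-like model of acetonitrile is the value in the gas phase less 0.7 kcal/mol; the margin on that is 0.6 kcal/mol, the farthest that the span runs from its median; the margin tells how well the one medium's barrier can stand in for the other's, nothing on the continuum model's accuracy; with 0.6 kcal/mol of margin on 0.7 kcal/mol, eight cases of ten share the sign of the shift, while its size runs from -1.2 kcal/mol to -0.1 kcal/mol. Taking this step as the case, 25.9 kcal/mol less 0.7 kcal/mol is 25.2 kcal/mol; computed in the conductor-like model of acetonitrile, the barrier is 26.4 kcal/mol, so that 1.2 kcal/mol lies between the two, outside the margin; without the 0.7 kcal/mol of the rule the gap is 0.5 kcal/mol, the smaller of the two: here the 0.7 kcal/mol takes the estimate further off. This step's gas-phase barrier is better taken from ωB97M-V/def2-TZVP, which on the same geometries gives 34.0 kcal/mol.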